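`CC(C)(C)O[C@@H:6]([CH:4]=[CH2:1])[O:2][C:9](C(F)(F)F)=[NH:3]`

Six atoms form the ring in which the bonds change at the saddle point: N3, C9, O2, C6, C4 and C1. The calculation finds them in a chair. Which bonds do they exchange? The step as drawn is `CC(C)(C)O[C@@H:6]([CH:4]=[CH2:1])[O:2][C:9](C(F)(F)F)=[NH:3]>>CC(C)(C)O/[CH:6]=[CH:4]/[CH2:1][NH:3][C:9](C(F)(F)F)=[O:2]`.

The step drawn here, read from left to right, is a [3,3]-sigmatropic rearrangement of an allylic imidate to an amide (the Overman type).

In the reactant, C6 carries the tert-butoxy oxygen, O2 and C4 of the vinyl group. C9 carries the trifluoromethyl group and is joined to O2 and, by a double bond, to N3. In the product, N3 is bonded to C1. N3-C1 forms and O2-C6 breaks. C9-O2 rises to a double bond. C6-C4 rises to a double bond. N3-C9 drops to a single bond. C4-C1 drops to a single bond.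

Where do the structures behind the energies come from? The saddle point and the minima on both sides were optimised at B3LYP-D3(BJ)/def2-SVP in the gas phase. The levels B3LYP-D3(BJ)/6-31G(d) and M06-2X/6-311+G(d,p) are single points on those geometries.

How high is the barrier at the geometry's own level? Unless the sentence names something else, read every energy as electronic energy at B3LYP-D3(BJ)/def2-SVP in the gas phase and every barrier as measured from the reactant at its lowest located minimum. The calculation gives a barrier of 21.4 kcal/mol at B3LYP-D3(BJ)/def2-SVP in the gas phase, in electronic energy, above the reactant at its lowest located minimum.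

What do the two single points give for this saddle point? The first comes to a barrier of 20.5 kcal/mol at B3LYP-D3(BJ)/6-31G(d)//B3LYP-D3(BJ)/def2-SVP in the gas phase, in electronic energy, above the reactant at its lowest located minimum. The second comes to a barrier of 28.3 kcal/mol at M06-2X/6-311+G(d,p)//B3LYP-D3(BJ)/def2-SVP in the gas phase, in electronic energy, above the reactant at its lowest located minimum.

What separates the two ends of the step, the reactant and the amide product? The geometry's own level has a -18.1 kcal/mol reaction energy at B3LYP-D3(BJ)/def2-SVP in the gas phase, in electronic energy, between the reactant and the product, each at its lowest located minimum. Next comes a -16.8 kcal/mol reaction energy at B3LYP-D3(BJ)/6-31G(d)//B3LYP-D3(BJ)/def2-SVP in the gas phase, in electronic energy, between the reactant and the product, each at its lowest located minimum. Then comes a -15.3 kcal/mol reaction energy at M06-2X/6-311+G(d,p)//B3LYP-D3(BJ)/def2-SVP in the gas phase, in electronic energy, between the reactant and the product, each at its lowest located minimum.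

How far does each single-point barrier stand from the barrier at the geometry's own level? Taking the levels in the same order, from B3LYP-D3(BJ)/def2-SVP to B3LYP-D3(BJ)/6-31G(d)//B3LYP-D3(BJ)/def2-SVP the barrier, counted from the reactant at its lowest located minimum, moves by 0.9 kcal/mol: the two values count as about the same; both barriers are in electronic energy in the gas phase. Then, from B3LYP-D3(BJ)/def2-SVP to M06-2X/6-311+G(d,p)//B3LYP-D3(BJ)/def2-SVP the barrier, counted from the reactant at its lowest located minimum, rises by 6.9 kcal/mol; both barriers are in electronic energy in the gas phase.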